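Student: What has to happen in `[H]/N=[C:8](/C)[CH:5](N)[CH2:1][NH2:7]` for it to split into `N[CH:5]=[CH2:1]` and `[H]/N=[C:8](/C)[NH2:7]`, and how high is the barrier?

Tutor: Look at the drawn structures and at what sits on each reacting atom. C8 is the imine carbon: it bears a methyl group, the doubly bonded imino nitrogen, and C5. C5 bears an amino group of its own and is bonded to C1. C1 is a methylene carbon, and it bears N7, the terminal amino nitrogen. In the products N7 sits on C8, and the two carbons C5 and C1 make up a separate molecule. So four bonds are redrawn. C8-N7 forms. C5-C8 breaks. C1-N7 breaks. C5-C1 rises to a double bond. The four atoms C1, C5, C8 and N7 make a ring of four at the transition state.

What would one expect from the structures alone? A forecaster who saw no number reasoned that a four-membered ring would be costly. It reasoned that polarisation should ease the step, since the lone pair of N7 could add to an electrophilic C8. The forecaster argued that the amino group on C5 could push electron density toward C1, so that the leaving fragment would look like its product. The forecaster concluded that the step should be feasible though costly. On geometry, the forecaster thought that an advanced new bond would require C1-N7 to be stretched a good deal. The forecaster judged C5-C8 to be the weaker and more polarisable link, and it reasoned that this bond should be stretched further and be further along than C1-N7.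

Now the saddle point itself. The calculation gives 1.55 Å for C8-N7 and 2.00 Å for C5-C8 and 1.85 Å for C1-N7 at the transition state. On the carbon-carbon distance: the forecast of 2.15 Å for C5-C8 is 0.15 Å longer than the calculated value and counts as a hit. On the carbon-nitrogen distance: the forecast of 1.95 Å for C1-N7 is 0.10 Å longer than the calculated value and counts as a hit.

Distances do not say how far a bond has changed, so we turn to bond orders. A word on terms: by bond order is meant the Wiberg bond order in the IAO basis, by charge the IAO charge, at B3LYP-D3(BJ)/def2-SVP on the data set's geometries. For the new bond the calculation gives a bond order of 0.84 for C8-N7 at the transition state, and C8-N7 has made 72% of its change in bond order. For the two breaking bonds: C5-C8 has made 55% of its change in bond order, and C1-N7 has made 47% of its change in bond order. Set against the carbon-carbon bond, at the transition state, C8-N7 is further along than C5-C8. Set against the other bond of N7, at the transition state, C1-N7 is less advanced than C8-N7. On the two breaking bonds: the blind forecast that C5-C8 would be further along than C1-N7 at the transition state has the numbers leaning in its favour: they put C5-C8 ahead, though not by enough on every measure for a firm call. The bond between the two carbons of the departing fragment shows a bond order of 1.24 for C5-C1 at the transition state. As for where the saddle point stands between the two sides, the transition state is central, and the calculation gives a synchronicity of 0.88 at the transition state.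

Where does the charge sit in the ring? The calculation puts a charge of 0.26 e on C8 at the transition state and a charge of -0.39 e on N7.

Only now the energies, and a convention comes with them: what follows is electronic energy at B3LYP-D3/TZVP in the gas phase wherever nothing else is named, with each barrier counted from the reactant as the data set optimised it on its own. The saddle point and the energies, at B3LYP-D3/TZVP, come from the RGD1 data set, which assigned the saddle point to this reaction with a trained classifier and reports no path followed from it at a DFT level; ours, on the data set's geometries, are the bond orders and charges, at B3LYP-D3(BJ)/def2-SVP. For the forward direction the calculation gives a 70.0 kcal/mol barrier in electronic energy at B3LYP-D3/TZVP in the gas phase (above the reactant as the data set optimised it on its own). On the height of the barrier: the blind forecast of 48.0 kcal/mol for the barrier in electronic energy at B3LYP-D3/TZVP in the gas phase (above the reactant as the data set optimised it on its own) lies 22.0 kcal/mol under the calculated value. Comparing the two sides, the calculation gives a reaction energy in electronic energy at B3LYP-D3/TZVP in the gas phase (between the molecules of the two sides, each as the data set optimised it on its own) that comes to 5.6 kcal/mol. For the way back, from the two products, the calculation gives a 64.4 kcal/mol reverse barrier in electronic energy at B3LYP-D3/TZVP in the gas phase (above the separate products, each as the data set optimised it on its own).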